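`Fc1c(F)c(F)c(/[CH:8]=[S+:7]/[O-:3])c(F)c1F.FC(F)(F)[C:5]#[CH:6]>>Fc1c(F)c(F)c([C@H:8]2[S:7][O:3][C:5](C(F)(F)F)=[CH:6]2)c(F)c1F`

`CC(C)/[CH:8]=[S+:7]/[O-:3].FC(F)(F)[C:5]#[CH:6]>>CC(C)[C@H:8]1[S:7][O:3][C:5](C(F)(F)F)=[CH:6]1`

Read from left to right, both reactions drawn here are of one class: each is a 1,3-dipolar cycloaddition of a sulfine (a thiocarbonyl oxide) to an alkyne.

The single change between the two structures is the group on C8: the pentafluorophenyl member carries a pentafluorophenyl ring there, joined through one ring carbon, and the isopropyl member carries an isopropyl group, joined through the carbon that bears its two methyl groups. Everything else in the drawings is alike. Each sulfine has C8 double-bonded to S7, and S7 bonded to O3, with a formal positive charge on S7 and a formal negative charge on O3; C8 also bears one hydrogen. The partner in both reactions is one alkyne, a three-carbon molecule whose triple bond joins C5, which bears the trifluoromethyl group, to C6, which bears a hydrogen. Two bonds form in each reaction: C8-C6, on the very atom that bears the changed group, and O3-C5. The drawing shows no bond breaking. C8-S7 drops to a single bond, and the C6-C5 triple bond becomes a double bond. Each product is an uncharged five-membered ring, running C8, S7, O3, C5, C6 and back to C8, with its one ring double bond between C5 and C6. In that ring, C8 has four single bonds: to S7, to C6, to its hydrogen and to the changed group.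

Both members' barriers are counted from the separated molecules; which barrier is the lower is said only for gaps over 1.0 kcal/mol; the geometries come from the gas phase for both media; the kind of energy and the level stay the same throughout: electronic energy, at B3LYP-D3(BJ)/def2-SVP.

In the gas phase the calculation gives 10.3 kcal/mol for the pentafluorophenyl member and 9.2 kcal/mol for the isopropyl member: the two lie 1.1 kcal/mol apart, and the isopropyl member has the lower barrier.

The pentafluorophenyl member comes to a barrier of 11.4 kcal/mol in a conductor-like polarizable continuum model of acetonitrile, the isopropyl member to one of 10.3 kcal/mol; the isopropyl member's is the lower by 1.1 kcal/mol.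

With the change of medium the pentafluorophenyl member's barrier moves by +1.1 kcal/mol and the isopropyl member's by +1.1 kcal/mol; the gap, the isopropyl member's barrier less the pentafluorophenyl member's, stays at -1.1 kcal/mol: unchanged to the tenth.

Taking the counted pairs of the class together, 562 pairs of 457 reactions, 3.0 kcal/mol is the median size of a barrier's move and 0.4 kcal/mol that of a gap's; eight of ten gaps move by 1.0 kcal/mol or less; of the 276 pairs whose gap is called in the gas phase, the order in the conductor-like model of acetonitrile is the same in 221, the reverse in 1 and too close to call in 54; this pair is among those counted.

Where a further pair of the class comes in, the estimate of the gap in the conductor-like model of acetonitrile is the gap in the gas phase, to within 1.0 kcal/mol in eight cases of ten; a single barrier is another matter: its median move, 3.0 kcal/mol, is at least twice the gap's, 0.4 kcal/mol; none of these numbers says how accurate the continuum model is.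

For this pair the gap's move is 0.0 kcal/mol: within the 1.0 kcal/mol that covers eight cases of ten; the order of the two holds, with the isopropyl member the lower in the gas phase as in the conductor-like model of acetonitrile.

How often such an estimate holds was counted on some computed cases of the class; for further cases it may hold less often.

The def2-SVP basis is too small for the bonds of oxidised sulfur. Outside that comparison, on the same geometries, the more reliable ωB97M-V/def2-TZVP gives gas-phase barriers of 19.4 kcal/mol for the pentafluorophenyl member and 19.2 kcal/mol for the isopropyl member.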